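The reaction `C/[N:4]=[N+:2](\C)[N-:9]C(=O)C(F)(F)F.c1cc([C:5]#[CH:8])co1>>C[N:4]1[N:2](C)[N:9](C(=O)C(F)(F)F)[C:5](c2ccoc2)=[CH:8]1` has to make the bonds N4-C8 and N9-C5, and in it N4-N2 drops to a single bond and C8-C5 drops to a double bond. The step drawn here, read from left to right, is a 1,3-dipolar cycloaddition of an azimine to an alkyne. The azimine `C/[N:4]=[N+:2](\C)[N-:9]C(=O)C(F)(F)F` is an open chain of three nitrogen atoms, N4, N2 and N9. N4 carries a methyl group and is joined to N2 by a double bond. N2, the middle atom of the chain, carries the second methyl group and the formal positive charge. N9 carries the formal negative charge and a trifluoroacetyl group, whose carbonyl carbon is bonded directly to N9. The alkyne `[CH:8]#[C:5]c1ccoc1` is a furan, a ring of four carbons and one oxygen, with an ethynyl group on a ring carbon that is not bonded to the ring oxygen. C5 is the alkyne carbon attached to that ring, and C8 is the end of the alkyne and carries a hydrogen. Both partners have two different ends. The drawing pairs the acylated end of the chain, N9, with the furan-bearing C5, and the methylated end, N4, with the hydrogen-bearing C8. The product `C[N:4]1[CH:8]=[C:5](c2ccoc2)[N:9](C(=O)C(F)(F)F)[N:2]1C` is a five-membered ring of N4, N2, N9, C5 and C8, and no atom in it carries a formal charge. Nothing was optimised in a solvent model: the gas-phase geometries are kept, and the energy in such a model is computed on them as they are; as its zero a barrier has the separated molecules; every barrier here is an electronic energy at B3LYP-D3(BJ)/def2-SVP. This step's barrier is 6.7 kcal/mol in the gas phase and 8.9 kcal/mol in a conductor-like polarizable continuum model of toluene: a change of +2.2 kcal/mol. Taking the 406 counted steps of the class together, the same change of medium shifts the barrier by +2.0 kcal/mol in the median, and by +0.8 kcal/mol to +3.3 kcal/mol in eight of ten; this step, itself counted, lies within that span. Should a further step of the class come up, the estimate of the barrier in the conductor-like model of toluene is the value in the gas phase plus 2.0 kcal/mol, the margin being 1.3 kcal/mol (so far does the span reach from its median); the margin tells how well the one medium's barrier can stand in for the other's, nothing on the continuum model's accuracy; more than half of the median shift is margin here (1.3 kcal/mol of 2.0 kcal/mol): the direction carries to a further step, the size much less so. For the step at hand, 6.7 kcal/mol plus 2.0 kcal/mol gives 8.7 kcal/mol; in the conductor-like model of toluene the calculation finds 8.9 kcal/mol, so that 0.2 kcal/mol lies between the two, inside the margin; the barrier in the gas phase, left as it is, lies 2.2 kcal/mol from the value computed in the conductor-like model of toluene. On the same geometries the more reliable ωB97M-V/def2-TZVP gives this step a gas-phase barrier of 15.8 kcal/mol.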